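`c1ccc([C:4](=[O:7])[N-:3][N+:9]#[C:1]c2ccco2)cc1>>c1ccc(-[c:4]2[o:7][c:1](-c3ccco3)[n:9][n:3]2)cc1`

`Brc1ccc([C:1]#[N+:9][N-:3][C:4](c2ccccc2)=[O:7])cc1>>Brc1ccc(-[c:1]2[o:7][c:4](-c3ccccc3)[n:3][n:9]2)cc1`

Taken from left to right as drawn, the one reaction is a ring closure of an N-acyl nitrile imine to a 1,3,4-oxadiazole and so is the other.

Same in the 2-furyl member and the 4-bromophenyl member: the reacting chain and its atom labels. The left-hand side of each is one open-chain molecule: a phenyl group on C4, C4 double-bonded to O7 and single-bonded to N3, N3 bonded to N9, and N9 triple-bonded to C1. N3 carries a formal negative charge and N9 a formal positive charge. The right-hand side of each is one neutral molecule with a five-membered ring of one oxygen, two nitrogens and two carbons. Going round that ring from C1, the atoms are O7, C4, N3 and N9.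

C1-O7 is the new bond, and it closes the ring. As drawn, no link between two atoms is gone. C4-O7 drops to a single bond. N3-C4 rises to a double bond. C1-N9 is triple on the left-hand side and double on the right-hand side. The two formal charges are gone on the right-hand side.

The one group that changes is the one on C1. The 2-furyl member has a furan ring there, attached through the ring carbon next to the furan oxygen. The 4-bromophenyl member has a benzene ring there, with bromine para to C1. On both sides of each reaction, this group sits directly on C1, an atom whose bonds change.

One definition serves both members: right-hand side less left-hand side, taken between the reactant and the product, each at its lowest located minimum; the reaction energies compared come from the single level B3LYP-D3(BJ)/def2-SVP, for the gas phase; which member has the lower, that is the more negative, reaction energy is said only for differences above 1.0 kcal/mol; neither kind of energy has structures of its own: structures and harmonic frequencies are those of B3LYP-D3(BJ)/def2-SVP; free energy is meant at 298.15 K, with each molecule as an ideal gas at 1 atm.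

For the reaction energy in electronic energy the calculation returns -31.4 kcal/mol for the 2-furyl member and -32.7 kcal/mol for the 4-bromophenyl member; the 4-bromophenyl member's reaction energy is the lower of the two, by 1.3 kcal/mol.

The reaction energies in free energy are -27.8 kcal/mol (the 2-furyl member) and -29.2 kcal/mol (the 4-bromophenyl member); the difference comes to 1.4 kcal/mol, and the lower value belongs to the 4-bromophenyl member.

The 4-bromophenyl member's reaction energy less the 2-furyl member's equals the energy of an exchange on paper, in which the 4-bromophenyl member's reaction runs forwards and the 2-furyl member's backwards.

From electronic energy to free energy, +3.6 kcal/mol is the shift of the 2-furyl member's reaction energy and +3.5 kcal/mol that of the 4-bromophenyl member's; with its sign, the difference is -1.3 kcal/mol before and -1.4 kcal/mol after the change, 0.1 kcal/mol apart.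

For 56 pairs from 53 reactions of the class, the median sizes are 3.7 kcal/mol for the shift of a reaction energy and 0.3 kcal/mol for the change of a difference; in eight pairs out of ten the change stays at 0.7 kcal/mol or less; 30 pairs can be ranked in electronic energy, and in free energy the ranking is unchanged in 29, reversed in none and lost, as too close, in 1; this pair is part of that count.

Looking ahead to the next pair of this class, carry the difference in electronic energy over unchanged; eight times out of ten the difference in free energy lies within 0.7 kcal/mol of that; in 29 of the 30 ranked pairs the lower member stays the same; for a single reaction energy the median shift is 3.7 kcal/mol, two times the difference's 0.3 kcal/mol or more; agreement between the two settings is counted; the accuracy of the harmonic treatment is a separate matter.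

In this pair the difference changes by 0.1 kcal/mol, within the rule's 0.7 kcal/mol; in electronic energy as in free energy, the lower reaction energy belongs to the 4-bromophenyl member.

How often such an estimate holds was counted on some computed cases of the class; for further cases it may hold less often.

On the same geometries the more reliable ωB97M-V/def2-TZVP gives electronic reaction energies of -41.0 kcal/mol for the 2-furyl member and -41.6 kcal/mol for the 4-bromophenyl member.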